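How close can somebody come to this barrier and this transition state with nothing but the drawn molecules to go on?

Let us take it slowly, beginning with what the forecaster had. The forecaster saw drawn structures and a list of the bonds that change, and it saw no number of the calculation. Those structures are the reactant `N#Cc1cccc([C@@H:6]2[CH:5]=[CH:8][CH2:4][S:9]2(=O)=O)c1`, the diene `C=C/C=C\c1cccc(C#N)c1` and sulfur dioxide, `O=S=O`.

Read the drawing the way the forecaster had to. The reactant is a five-membered ring of C6, C5, C8, C4 and S9. S9 carries two oxygens. C6 carries a hydrogen and a benzene ring with a cyano group in the meta position. C4 is a methylene end, and C5 and C8 share the double bond of the ring. Both C6-S9 and C4-S9 break, so sulfur leaves with its two oxygens. C6-C5 rises to a double bond, C8-C4 rises to a double bond, and C5-C8 drops to a single bond.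

From there the forecaster had to reason about the two sulfur bonds. The forecaster reasoned that a benzylic carbon should lose its bond to sulfur more readily because the character developing at C6 would spread into the aryl ring. It expected C6-S9 to be stretched further than C4-S9 at the transition state. The forecaster thought that the methylene carbon C4 would keep its bond to sulfur longer. It reasoned that both bonds would be lengthened at the transition state and would still be unbroken. The forecaster concluded that the transition state should sit midway between reactant and products. For the height of the barrier, the forecaster argued that two strong bonds would have to break, and that the only repayment would be a conjugated diene and a very stable small molecule. It expected the aryl group to lower the cost somewhat.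

Now let us walk through the calculation in the same patient way. The path runs in one stage.

We can take the sulfur bonds one at a time, beginning on the side of the aryl ring. Along the path we meet C6-S9 measuring 1.89 Å at the reactant end of the path and then C6-S9 measuring 2.46 Å at the transition state. The forecast of 2.55 Å for C6-S9 came out 0.09 Å too long, which counts as a hit.

The methylene side comes next. Here the path has C4-S9 measuring 1.84 Å at the reactant end of the path and then C4-S9 measuring 2.25 Å at the transition state. The forecast of 2.30 Å for C4-S9 came out 0.05 Å too long, which counts as a hit. Set side by side, C4-S9 at the transition state, 2.25 Å, is shorter than C6-S9, 2.46 Å.

Lengths are one way of looking at a bond, and electrons give us another, so a word on the scheme is needed here. The bond orders are of Wiberg's kind, in the IAO basis and the charges are IAO charges, at B3LYP-D3(BJ)/def2-SVP. The two bonds to sulfur show a C6-S9 bond order of 0.26 at the transition state and a C4-S9 bond order of 0.38. In the carbon chain we find a C6-C5 bond order of 1.35, a C8-C4 bond order of 1.35 and a C5-C8 bond order of 1.51.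

Now look at the atoms themselves. Turning to the charges, the path has 1.89 e on S9 at the reactant end of the path and then 1.50 e on S9 at the transition state. On the methylene side come -0.44 e on C4 at the reactant end of the path and then -0.33 e on C4 at the transition state.

How far have the bonds come, then? C6-S9 stands at 65% of its change in bond order, and C4-S9 stands at 50% of its change in bond order. The two breaking bonds have made 57% of their change in bond order on average. The blind forecast that the transition state would be central holds: the transition state is central.

That leaves the energy, and here the convention has to be plain. The level is ωB97M-V/def2-TZVP//B3LYP-D3(BJ)/def2-SVP in the gas phase and the energies are given in electronic energy, unless something else is named; a barrier is counted from the reactant at its lowest located minimum. For the whole change from ring to separated fragments, the calculation has a reaction energy in electronic energy between the separate, relaxed molecules of the two sides at ωB97M-V/def2-TZVP//B3LYP-D3(BJ)/def2-SVP in the gas phase that comes to 15.6 kcal/mol. The climb to the transition state comes out as a barrier of 34.5 kcal/mol in electronic energy above the reactant at its lowest located minimum at ωB97M-V/def2-TZVP//B3LYP-D3(BJ)/def2-SVP in the gas phase. The blind forecast of 31.0 kcal/mol for the barrier in electronic energy above the reactant at its lowest located minimum at ωB97M-V/def2-TZVP//B3LYP-D3(BJ)/def2-SVP in the gas phase came out 3.5 kcal/mol too low.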